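This case turns on what sits at four carbon atoms. In `CC/[CH:7]=[N+:2](\C)[CH2-:6]`, the nitrogen N2 carries a methyl group and a formal positive charge, and it is bonded to two carbons that can react: C7, which bears an ethyl group and is drawn double-bonded to N2, and C6, a bare methylene end with a formal negative charge. The alkene `C[C:9](C)=[CH2:3]` also has two different ends: C9 bears two methyl groups, and C3 is a bare methylene end. Each molecule offers one substituted reacting carbon and one unsubstituted one, and two orientations are open.

Each orientation closes a ring of five atoms, made of C7, N2, C6 and the two alkene carbons. In the path named substituted carbon at unsubstituted carbon, drawn as `CC/[CH:7]=[N+:2](\C)[CH2-:6].C[C:9](C)=[CH2:3]>>CC[C@H:7]1[N:2](C)[CH2:6][C:9](C)(C)[CH2:3]1`, C7-C3 forms and C6-C9 forms, giving `CC[C@@H:7]1[CH2:3][C:9](C)(C)[CH2:6][N:2]1C`, with the methylene C3 standing between the ethyl-bearing C7 and the dimethyl carbon C9. In the path named substituted carbon at substituted carbon, drawn as `CC/[CH:7]=[N+:2](\C)[CH2-:6].C[C:9](C)=[CH2:3]>>CC[C@H:7]1[N:2](C)[CH2:6][CH2:3][C:9]1(C)C`, C7-C9 forms and C6-C3 forms, giving `CC[C@H:7]1[N:2](C)[CH2:6][CH2:3][C:9]1(C)C`, where the ethyl-bearing C7 and the dimethyl carbon C9 are direct neighbours. On both paths C7-N2 drops to a single bond and C3-C9 drops to a single bond. The two paths differ in the pairing of the ends.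

The forecaster reasoned that the filled orbital of the nitrogen-bearing molecule would push into the empty orbital of the alkene. It reasoned that the larger lobes would lie on C7 and on C3, and that matching them would pair those two carbons, though this placing of the lobes is probably mistaken: the usual picture puts the larger ones on C6 and on C9. The forecaster argued that a bond from C7 to C9 would bring the ethyl group and the two methyl groups close to each other. It reasoned that each substituted carbon would do better by bonding to a bare methylene end. The forecaster expected that the substituted carbon at unsubstituted carbon path would have the lower barrier.

Unless the sentence names something else, read every energy as electronic energy at ωB97M-V/def2-TZVP on geometries from B3LYP-D3(BJ)/def2-SVP in the gas phase and every barrier as measured from the separated molecules. Turning to the pair of barriers, the blind forecast that the substituted carbon at unsubstituted carbon path would have the lower barrier does not hold: the barrier in electronic energy above the separated molecules at ωB97M-V/def2-TZVP//B3LYP-D3(BJ)/def2-SVP in the gas phase on the substituted carbon at substituted carbon path, -0.4 kcal/mol, and that on the substituted carbon at unsubstituted carbon path, -0.2 kcal/mol, are about the same.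

How far have the new bonds come at each saddle point? For that question, by bond order is meant the Wiberg bond order in the IAO basis, at B3LYP-D3(BJ)/def2-SVP. At each transition state the reacting atoms form a ring of five atoms. Take the path in which C7 meets C3 and C6 meets C9. In its optimised structure, C7-C3 at the transition state of the substituted carbon at unsubstituted carbon path, 2.52 Å, and C6-C9, 2.52 Å, are about the same. In the calculation, C7-C3 has made 21% of its change in bond order at the transition state of the substituted carbon at unsubstituted carbon path, and C6-C9 has made 21% of its change in bond order. Read by bond order, at the transition state of the substituted carbon at unsubstituted carbon path, C6-C9 and C7-C3 are about equally far along.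

On the rival path, C7 meets C9 and C6 meets C3. Here the optimised structure has a different pair of distances: C7-C9 at the transition state of the substituted carbon at substituted carbon path, 2.56 Å, is longer than C6-C3, 2.48 Å. The computed bond orders add that C7-C9 has made 19% of its change in bond order at the transition state of the substituted carbon at substituted carbon path, and C6-C3 has made 22% of its change in bond order. By this measure, C6-C3 and C7-C9 are about equally far along at the transition state of the substituted carbon at substituted carbon path. As for where these saddle points stand between reactants and products, the transition state is early in both paths.

Now the two paths can be set side by side. In direct comparison, the barrier in electronic energy above the separated molecules at ωB97M-V/def2-TZVP//B3LYP-D3(BJ)/def2-SVP in the gas phase of the substituted carbon at unsubstituted carbon path and that of the substituted carbon at substituted carbon path lie 0.2 kcal/mol apart, which counts as about the same. The substituted carbon at substituted carbon path and the substituted carbon at unsubstituted carbon path lie too close to name a winner.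

The two products are different molecules, and each path has its own overall energy change. For that change, the reaction energy in electronic energy between the separate, relaxed molecules of the two sides at ωB97M-V/def2-TZVP//B3LYP-D3(BJ)/def2-SVP in the gas phase on the substituted carbon at substituted carbon path, -74.4 kcal/mol, is higher than that on the substituted carbon at unsubstituted carbon path, -77.1 kcal/mol. For the method that supplied the geometries, the barrier in electronic energy above the separated molecules at B3LYP-D3(BJ)/def2-SVP in the gas phase on the substituted carbon at substituted carbon path, -3.2 kcal/mol, and that on the substituted carbon at unsubstituted carbon path, -2.8 kcal/mol, are about the same.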